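Two bonds have to be made and none broken in `[N-:5]=[N+:2]=[O:3].c1ccc(C[C:6]#[CH:8])nc1>>c1ccc(C[c:6]2[n:5][n:2][o:3][cH:8]2)nc1`: O3-C8 and N5-C6. As drawn, from left to right, this step is a 1,3-dipolar cycloaddition of nitrous oxide to an alkyne. Nitrous oxide, `[N-:5]=[N+:2]=[O:3]`, is an open chain of three atoms, N5, N2 and O3, with N2 in the middle; the formal negative charge stands on N5 and the formal positive charge on N2. The alkyne `[CH:8]#[C:6]Cc1ccccn1` carries a hydrogen on its terminal carbon C8, while C6 bears a methylene group that links it to a pyridine ring, at the ring carbon next to the ring nitrogen. O3, the uncharged end of the chain, bonds to C8, the carbon with the hydrogen, and N5, the negative end, bonds to C6, the carbon with the methylene group. The product `c1ccc(C[c:6]2[cH:8][o:3][n:2][n:5]2)nc1` contains a five-membered ring of C6, N5, N2, O3 and C8, in that order. O3-N2 and N2-N5, each drawn double in nitrous oxide, and C8-C6, drawn triple in the alkyne, stand there as ring bonds. All barriers rest on electronic energies from B3LYP-D3(BJ)/def2-SVP; no structure was relaxed in a solvent model: each such model acts on the gas-phase geometries as they are; barriers are heights above the separated molecules. This step's barrier stands at 24.2 kcal/mol in the gas phase and at 25.5 kcal/mol in a conductor-like polarizable continuum model of acetonitrile: a change of +1.3 kcal/mol. With 99 steps of this class counted, eight of ten shifts lie from +1.3 kcal/mol to +2.3 kcal/mol, around a median of +1.7 kcal/mol; this step is one of the counted; it lies at the lower edge of that span. Turning to a further step of this class, the estimate of the barrier in the conductor-like model of acetonitrile is the value in the gas phase plus 1.7 kcal/mol; the margin on that is 0.6 kcal/mol (so far does the span reach from its median); the margin takes up the spread of the shift: how near a continuum model comes to a real solvent is another matter. For the step at hand, 24.2 kcal/mol plus 1.7 kcal/mol gives 25.9 kcal/mol; the barrier computed in the conductor-like model of acetonitrile is 25.5 kcal/mol, and that leaves 0.4 kcal/mol, inside the margin; with nothing added the gap would be 1.3 kcal/mol.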